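`Fc1cccc([CH2:4][OH:8])c1.C1CC1[CH:5]=[O:7]`

C4 bears O8, H4 and a further hydrogen, and it is joined to a benzene ring that carries fluorine meta to it. C5 bears one hydrogen and a cyclopropyl ring, and it is double-bonded to O7. The hydroxyl hydrogen on O8 is H8. The step as drawn is `Fc1cccc([CH2:4][OH:8])c1.C1CC1[CH:5]=[O:7]>>Fc1cccc([CH:4]=[O:8])c1.C1CC1[CH2:5][OH:7]`.

As drawn, from left to right, this step is an uncatalysed transfer of two hydrogens from an alcohol to a carbonyl group.

What has to change? Two bonds form, H4-C5 and H8-O7, and two break, H4-C4 and O8-H8. C4-O8 rises to a double bond and C5-O7 drops to a single bond.

What should the passage cost, judged from the structures alone? One would expect both hydrogens to move in one cyclic arrangement, H4 like a hydride between the carbons and H8 like a proton between the oxygens. The forecaster reasoned that the neutral partners should pay for a strong carbon-hydrogen bond at C4 and for a poorly stabilised negative charge on H4. It expected the geometry to force both transfers to run fairly synchronously.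

And what should the overall balance be? The forecaster reasoned that the oxidation of one alcohol and the reduction of one aldehyde should nearly cancel. It thought the aldehyde formed at C4 should gain more from conjugation with its ring than the aldehyde at C5 would lose. It judged the fluorine to be largely a bystander. It concluded that the product side should be the favoured one.

How high is the barrier, then? Unless something else is named, an energy here is an electronic energy at ωB97M-V/def2-TZVP on geometries from B3LYP-D3(BJ)/def2-SVP in the gas phase and a barrier is counted from the separated molecules. The calculation finds a barrier of 28.2 kcal/mol at ωB97M-V/def2-TZVP//B3LYP-D3(BJ)/def2-SVP in the gas phase, in electronic energy, above the separated molecules. The blind forecast of 38.0 kcal/mol for the barrier in electronic energy above the separated molecules at ωB97M-V/def2-TZVP//B3LYP-D3(BJ)/def2-SVP in the gas phase turned out 9.8 kcal/mol too high.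

What becomes of that figure in other kinds of energy? The first stop is a barrier of 25.0 kcal/mol at ωB97M-V/def2-TZVP//B3LYP-D3(BJ)/def2-SVP in the gas phase, in electronic energy with zero-point energy, above the separated molecules. The next stop is a barrier of 24.3 kcal/mol at ωB97M-V/def2-TZVP//B3LYP-D3(BJ)/def2-SVP in the gas phase, in enthalpy, above the separated molecules.

The free energy of activation is the difference in free energy between the transition state and the starting molecules, at a given temperature and standard state. The computed value is a barrier of 37.3 kcal/mol at ωB97M-V/def2-TZVP//B3LYP-D3(BJ)/def2-SVP in the gas phase, in free energy (harmonic, 1 atm), above the separated molecules. A different handling of the low modes gives a barrier of 38.6 kcal/mol at ωB97M-V/def2-TZVP//B3LYP-D3(BJ)/def2-SVP in the gas phase, in free energy (low modes after Grimme, 1 atm), above the separated molecules. The other standard state gives a barrier of 35.4 kcal/mol at ωB97M-V/def2-TZVP//B3LYP-D3(BJ)/def2-SVP in the gas phase, in free energy (harmonic, 1 M), above the separated molecules. Both changes at once give a barrier of 36.7 kcal/mol at ωB97M-V/def2-TZVP//B3LYP-D3(BJ)/def2-SVP in the gas phase, in free energy (low modes after Grimme, 1 M), above the separated molecules.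

From where is the barrier counted? The two partners can also start from the complex that they form at the reactant end of the path. That zero gives a barrier of 38.2 kcal/mol at ωB97M-V/def2-TZVP//B3LYP-D3(BJ)/def2-SVP in the gas phase, in electronic energy, above the complex of the two partners. Counted from the complex of the two partners the barrier in electronic energy at B3LYP-D3(BJ)/def2-SVP in the gas phase is 13.1 kcal/mol higher than counted from the separated molecules. Keep basis-set superposition in mind: with a double-zeta basis, partners that sit close use each other's basis functions, so the complex and the saddle point both come out a few kcal/mol too low relative to the separated molecules.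

Where does the step lead? The path ends with a reaction energy of 5.1 kcal/mol at ωB97M-V/def2-TZVP//B3LYP-D3(BJ)/def2-SVP in the gas phase, in electronic energy, between the minima at the two ends of the path. The same path carries a reaction energy of 4.3 kcal/mol at B3LYP-D3(BJ)/def2-SVP in the gas phase, in electronic energy, between the minima at the two ends of the path. The two sides have a reaction energy of 0.1 kcal/mol at ωB97M-V/def2-TZVP//B3LYP-D3(BJ)/def2-SVP in the gas phase, in electronic energy, between the separate, relaxed molecules of the two sides. The blind forecast of -3.0 kcal/mol for the reaction energy in electronic energy between the separate, relaxed molecules of the two sides at ωB97M-V/def2-TZVP//B3LYP-D3(BJ)/def2-SVP in the gas phase turned out 3.1 kcal/mol too low.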